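In `CC(C)[C:7](O)=[O:3].C[CH3:8]>>CC(C)[C:7](O)([OH:3])[CH2:8]C` the bonds to make are C7-C8 and O3-H8, and the bond to break is C8-H8. By its class are meant the steps of two public data sets, computed anew, that share its pattern of bonds formed, broken and changed in order between the same elements.

Notes to self on the two partners. `CC(C)C(=O)O` is isobutyric acid, a carboxylic acid with an isopropyl group on the carboxyl carbon. `CC` is ethane, two carbons joined by a single bond, six hydrogens and nothing else. All the species as drawn are neutral, and none carries a formal charge.

C7 is the carboxyl carbon. As drawn it carries three groups: the isopropyl group through a carbon-carbon single bond, an unlabelled hydroxyl group, and O3 through a double bond. O3 is the carbonyl oxygen, bonded to C7 alone. The two carbons of ethane are alike as drawn, and C8 is the one labelled here. It bears a methyl group, two unnamed hydrogens and H8.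

Two bonds form and one breaks. H8 leaves C8 and lands on O3, while C8 attaches to C7. C7-O3 drops to a single bond. Overall this is the addition of a carbon-hydrogen bond of ethane across the carbonyl group of the acid, with carbon going to carbon and hydrogen going to oxygen. The isopropyl group, the unlabelled hydroxyl group and the methyl group on C8 keep their bonds.

At the saddle point the reacting atoms C7, O3, H8 and C8 form a ring of four atoms.

The product `C[CH2:8][C:7](O)([OH:3])C(C)C` is a geminal diol, with C7-C8 and O3-H8 as its new bonds. C7 now bears the isopropyl group, an ethyl group and two hydroxyl groups, and O3 is the oxygen of one of those hydroxyl groups.

Both barriers are electronic energies in the gas phase, counted from the separated molecules, on geometries from B3LYP-D3(BJ)/def2-SVP. At M06-2X/def2-TZVP this step's barrier is 80.0 kcal/mol, at ωB97M-V/def2-TZVP 81.3 kcal/mol: a move by +1.3 kcal/mol. The class's own record, 89 steps computed alike: a median move of +0.6 kcal/mol, eight of ten from -0.9 kcal/mol to +1.2 kcal/mol: this step lies over the upper end of that span. For a next step of this class computed alike: add the class's median to the barrier at M06-2X/def2-TZVP and allow for 1.5 kcal/mol: in eight of ten or more of these steps the sum lay that near the barrier at ωB97M-V/def2-TZVP. For this step the sum is 80.6 kcal/mol and the barrier at ωB97M-V/def2-TZVP 81.3 kcal/mol: 0.7 kcal/mol apart, within the allowance; that allowance is the span's longer side: a step can lie beyond the nearer end of the span and within the allowance; without the median added the miss is 1.3 kcal/mol; this step is one of the 89 steps counted.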